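The bonds to be made and broken are labelled in this reaction: `Br[C:6]#[N+:1][O-:8].COC(=O)[C:4](SC)=[CH2:5]>>COC(=O)[C@@:4]1(SC)[O:8][N:1]=[C:6](Br)[CH2:5]1`. As drawn, from left to right, this step is a 1,3-dipolar cycloaddition of a nitrile oxide to an alkene. Two new bonds have to be made, C6-C5 and O8-C4, and no bond is drawn as broken outright. The nitrile oxide is a small molecule: C6 carries a bromine atom and is triply bonded to N1, and N1 carries O8. As drawn, N1 bears a positive formal charge and O8 a negative one. The alkene has two distinct ends. C5 is a bare methylene end, with two hydrogens and a double bond to C4. C4 is the substituted end: it carries a methyl ester group through the carbonyl carbon and a methylthio group through sulfur, and it has no hydrogen. The two molecules join end to end: C6, the carbon of the nitrile oxide, pairs with the methylene carbon C5, and O8 pairs with C4, the carbon that holds both substituents. The triple bond C6-N1 drops to a double bond, and C5-C4 drops to a single bond. O8 and N1 stay joined by a single line in both drawings, and the two formal charges are gone from the product. The product is a neutral ring of five atoms, C4, O8, N1, C6 and C5. C6 keeps its bromine, C5 is now a ring methylene between C6 and C4, and C4 bears four different groups: O8, C5, the ester group and the methylthio group. The product is drawn as one mirror form at C4. Counted from the complex of the two partners: electronic energies, gas phase, geometries from B3LYP-D3(BJ)/def2-SVP throughout. At B3LYP-D3(BJ)/def2-SVP the saddle point lies 0.8 kcal/mol below the separated molecules and above the complex to which they first bind, 8.1 kcal/mol below them: the barriers here count from that complex. Keep basis-set superposition in mind: with a double-zeta basis, partners that sit close use each other's basis functions, so the complex and the saddle point both come out a few kcal/mol too low relative to the separated molecules. This step's barrier is 7.3 kcal/mol at B3LYP-D3(BJ)/def2-SVP and 7.5 kcal/mol at B3LYP-D3(BJ)/def2-TZVP: it moves by +0.2 kcal/mol. Of its class 1,474 steps are computed alike: for them that move has a median of +0.7 kcal/mol, and eight of ten lie between +0.1 kcal/mol and +1.2 kcal/mol: this step lies inside that span. Add the class's median to a barrier at B3LYP-D3(BJ)/def2-SVP: in eight of ten or more of these steps the sum lay within 0.6 kcal/mol of the barrier at B3LYP-D3(BJ)/def2-TZVP; on a next step of the class allow for as much. For this step too the sum came within the allowance: 8.0 kcal/mol, 0.5 kcal/mol from its barrier at B3LYP-D3(BJ)/def2-TZVP; taken as it is, the barrier at B3LYP-D3(BJ)/def2-SVP misses that at B3LYP-D3(BJ)/def2-TZVP by 0.2 kcal/mol; this step is itself among the 1,474 steps counted.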